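`C/[C:8](C[C:2](O)=[O:6])=[CH:5]/N`

Let us put the reactant on the board and read it as drawn: `C/[C:8](C[C:2](=O)[OH:9])=[CH:5]/N`. C8 and C5 share a double bond. C8 bears a methyl group and a methylene group, and C5 bears the amino group and one hydrogen. The methylene group is the only atom between C8 and C2, the carbon of the carboxylic acid group. C2 holds two oxygens, the doubly bonded O6 and the hydroxyl oxygen O9.

Now the fork. In both channels the new bond C2-C8 forms, and with the methylene group it closes a three-membered ring. In both channels an oxygen bonds to C5, and the reacting atoms make a ring of four. What differs is which oxygen. We take channel 2 to begin with: `C/[C:8](C[C:2](=O)[OH:9])=[CH:5]/N>>C[C:8]1([CH:5](N)[OH:9])C[C:2]1=O`. There C5-O9 forms and C2-O9 breaks, so the hydroxyl group stands on C5 in the product and C2 keeps its carbonyl oxygen inside the three-membered ring. Channel 1 is `C/[C:8](C[C:2](O)=[O:6])=[CH:5]/N>>C[C@@:8]12C[C@:2]1(O)[O:6][C@@H:5]2N`. There C5-O6 forms, nothing breaks, and the product has a four-membered ring with O6 fused to the three-membered one, with the hydroxyl group on C2.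

What would one say from the drawings alone? The forecaster reasoned that the attack of C8 on C2 and the closure of the small ring are common to both channels and should not decide between them. In channel 1 it pictured two new bonds of complementary polarity, and it expected a compact closure with no bond to break. For channel 2 the forecaster argued that a carbon-oxygen bond would have to stretch while the small ring with its carbonyl group takes shape. The forecaster expected that channel 1 would have the lower barrier, by a margin reflecting that extra cleavage.

We look at the saddle points as still pictures. A word on terms: by bond order is meant the Wiberg bond order in the IAO basis, at B3LYP-D3(BJ)/def2-SVP on the data set's geometries. For channel 2 the calculation gives C2-C8 at 1.57 Å and C5-O9 at 1.99 Å and C2-O9 at 1.74 Å at the transition state of channel 2. On how far the bonds have come there: C2-C8 has made 80% of its change in bond order, C5-O9 has made 39% of its change in bond order, and C2-O9 has made 54% of its change in bond order. For channel 1 the calculation gives C2-C8 at 1.62 Å and C5-O6 at 2.17 Å at the transition state of channel 1. On the shares there: C2-C8 has made 75% of its change in bond order, and C5-O6 has made 28% of its change in bond order.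

Now we need energies, and a convention for them: unless something else is named, an energy here is an electronic energy at B3LYP-D3/TZVP in the gas phase, and a barrier is counted from the reactant as the data set optimised it on its own. The energies are the RGD1 data set's own, at B3LYP-D3/TZVP; the set assigned each saddle point to its reaction with a trained classifier and reports no path followed from any of them at a DFT level; bond orders and charges are ours, at B3LYP-D3(BJ)/def2-SVP on the data set's geometries. On which barrier stands where: the blind forecast that channel 1 would have the lower barrier holds: the barrier in electronic energy at B3LYP-D3/TZVP in the gas phase (above the reactant as the data set optimised it on its own) on channel 2, 77.4 kcal/mol, is higher than that on channel 1, 70.9 kcal/mol. The calculation finds that the barrier in electronic energy at B3LYP-D3/TZVP in the gas phase (above the reactant as the data set optimised it on its own) of channel 2 lies 6.5 kcal/mol above that of channel 1. By these barriers, channel 1 is favoured over channel 2, of the channels that the data set holds from this reactant. On the size of the gap: the blind forecast of 8.0 kcal/mol for the gap by which channel 1 would lie below the other, both barriers taken in electronic energy at B3LYP-D3/TZVP in the gas phase (above the reactant as the data set optimised it on its own), came out 1.5 kcal/mol too large, which counts as a hit.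

What sets the two saddle points apart? We take the shared carbon-carbon bond and find that C2-C8 at the transition state of channel 2, 1.57 Å, is shorter than that bond at the transition state of channel 1, 1.62 Å. In bond order, the share of its change in bond order that C2-C8 has made at the transition state of channel 1, 75%, and that at the transition state of channel 2, 80%, are about the same. Within channel 1, at the transition state of channel 1, C5-O6 is less advanced than C2-C8. Within channel 2, C2-C8 is further along than C5-O9 at the transition state of channel 2, and at the transition state of channel 2, C2-O9 is less advanced than C2-C8. For the two bonds of O9, C2-O9 at the transition state of channel 2, 1.74 Å, is shorter than C5-O9, 1.99 Å. On position, the transition state is central in both channels. The product sides come next, and the calculation finds that the reaction energy in electronic energy at B3LYP-D3/TZVP in the gas phase (between the molecules of the two sides, each as the data set optimised it on its own) on channel 2, 46.0 kcal/mol, is lower than that on channel 1, 54.1 kcal/mol.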